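`O=[N+]([O-])c1cccc([C:3]#[N+:7][O-:4])c1.COC(=O)[C:9]#[C:8]C(F)(F)F`

Which bonds have to be made and which broken among C3, O4, C8 and C9? You can read them off the drawing: `O=[N+]([O-])c1cccc([C:3]#[N+:7][O-:4])c1.COC(=O)[C:9]#[C:8]C(F)(F)F>>COC(=O)[c:9]1[c:3](-c2cccc([N+](=O)[O-])c2)[n:7][o:4][c:8]1C(F)(F)F`. The step drawn here, read from left to right, is a 1,3-dipolar cycloaddition of a nitrile oxide to an alkyne.

Two bonds form: C3-C9 is a new bond, and O4-C8 is a new bond. What is gone? The two triple bonds: the one between C3 and N7, and the one between C9 and C8. In the product, each of those pairs of atoms is joined by a ring bond.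

Now look at the molecules. What is the left partner? It is `O=[N+]([O-])c1cccc([C:3]#[N+:7][O-:4])c1`, an aryl nitrile oxide, with the chain C3, N7, O4 attached to a benzene ring through C3. That benzene ring carries a nitro group meta to C3. In this chain, N7 has a formal plus charge and O4 a formal minus charge. The right partner, `COC(=O)[C:9]#[C:8]C(F)(F)F`, is an alkyne. Its carbon C9 carries a methyl ester group, and its carbon C8 carries a trifluoromethyl group.

And what do you get on the right? The product, `COC(=O)[c:9]1[c:3](-c2cccc([N+](=O)[O-])c2)[n:7][o:4][c:8]1C(F)(F)F`, has a single new five-membered ring. Its atoms, in order, are C3, N7, O4, C8 and C9. The formal charges of N7 and O4 are gone from the drawing. C3 bears the nitrophenyl group, C9 bears the ester group and stands between C3 and C8, and C8 bears the trifluoromethyl group and is bonded to O4.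

One set of geometries, optimised at B3LYP-D3(BJ)/def2-SVP, serves both levels; by reaction energy is meant the difference between the separate, relaxed molecules of the two sides; the energies are electronic, in the gas phase. At M06-2X/def2-TZVP this step's reaction energy is -84.1 kcal/mol; at ωB97M-V/def2-TZVP it is -89.1 kcal/mol, a shift of -5.0 kcal/mol. Within the class, over 231 counted steps, the same change of level shifts the reaction energy by -4.8 kcal/mol in the median, by -5.4 kcal/mol to -3.9 kcal/mol in eight of ten; among those counted, this step lies inside that span. On a further step of the class, its reaction energy at M06-2X/def2-TZVP less 4.8 kcal/mol stands for the one at ωB97M-V/def2-TZVP, usually to within 0.9 kcal/mol, that span's farthest reach from its median; what the margin covers is the shift's spread among the counted steps, not the error of either level. This step by the rule: -84.1 kcal/mol less 4.8 kcal/mol comes to -88.9 kcal/mol; the value computed at ωB97M-V/def2-TZVP is -89.1 kcal/mol; the two values lie 0.2 kcal/mol apart, inside the margin.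

How often such an estimate holds was counted on some computed cases of the class; for further cases it may hold less often.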